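I begin with the drawing. `CC(C)[CH2:8][C@H:3]1C(=O)N[C@@H](C2CC2)[CH2:2][N:7]1[C:1](=[O:4])[c:5]1noc(-c2ccc(F)cc2)[cH:6]1` I start at the far end of the chain, where two methyl groups share a carbon. The next carbon is C8, a methylene, and it leads to C3 in a six-membered ring. I go round that ring. C3 carries a lactam carbonyl, then comes the ring amide nitrogen with its hydrogen, then a carbon bearing a cyclopropyl group, then the methylene C2, then N7. N7 closes the ring back onto C3. Outside the ring, N7 holds C1, which carries O4 and leads through C5 to an isoxazole. That five-membered ring holds C6 and carries a para-fluorophenyl group. The moving part is C1-N7. What happens here is a rotation around the carbon-nitrogen bond of a tertiary amide. I have one tool for the path. The origin of both energies and geometries is OrbMol v2, a neural network potential. Before I look, I set down the forecast.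

The forecaster began with the donation of the nitrogen lone pair into the carbonyl, which gave C1-N7 its partial double-bond character and which twisting had to break. At the saddle, the forecaster pictured N7 pyramidalising and the axis stretching as that donation stopped. The electron-poor isoxazole on C1 seemed to compete only weakly for the carbonyl, though its conjugation was likely to be altered during the twist. The forecaster gave more weight to the crowding at N7: the lactam carbonyl on C3 pulled electron density away from the nitrogen, and the ring substituent at C3 probably sat axial, with strain that twisting would partly release. Both effects pointed to a barrier below that of a plain dialkyl amide. With C3 beside O4, the less hindered C2 methylene faced the isoxazole and its C6 hydrogen, a comfortable start that was not strongly destabilised. The forecaster also thought the saddle gained from the isoxazole staying clear of the substituents, and settled on a barrier somewhat below the plain amide value.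

Now the calculation. The measure is gas-phase electronic energy, from the first minimum. The path crosses a saddle point 20.6 kcal/mol above the start. The path was followed from one starting conformer. For the barrier the guess stood at 15.0 kcal/mol, 5.6 kcal/mol too low. End minus start is 0.1 kcal/mol, too little to call one the lower. C3 and C2 trade places: C3 is on the side of O4 in the starting form, C2 in the final form.

Now I look at the bond itself. At the top of the barrier C1-N7 is 1.42 Å; it is 1.35 Å in the starting form and 1.36 Å in the final form. For the axis at the saddle point the forecast stood at 1.45 Å, 0.03 Å too long. At the top of the barrier the total of the bond angles around N7 comes to about 340°; it is 360° in the starting form and 360° in the final form. C1-O4 goes from 1.22 Å through 1.21 Å at the top of the barrier to 1.22 Å.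

Then I follow the angles. The dihedral angle O4-C1-N7-C2 is about 180° in the starting form, 69° at the top of the barrier and about 5° in the final form. The torsion O4-C1-N7-C3 is about -10° in the starting form, -63° at the top of the barrier and about -170° in the final form. At the top of the barrier C3 and C2 straddle the carbonyl plane and lean toward O4.

Then the neighbours. A turn about C8-C3 comes with the motion. The group joined through C1-C5 turns as well. In the starting form the twist about C1-C5 (zero when flat) is about 40°, at the top of the barrier about 0°, in the final form about 45°. C1-C5 is 1.50 Å in the starting form, 1.49 Å at the top of the barrier and 1.50 Å in the final form.

A last note on the source. The potential was built to copy ωB97M-V in def2-TZVPD. One note on the route. Just one of the two paths over the top was followed.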